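In the drawing `N[O:8][C:2](=O)[CH:1](N)[CH:3]=O>>N[CH:1]=[C:2]=O.N[O:8][CH:3]=O`, C1 of the reactant bears one hydrogen and an amino group and stands between two carbonyl carbons: C3 of a formyl group and C2 of an ester carbonyl, whose single-bonded oxygen, O8, carries a second amino group. In this step a carbon-oxygen bond forms, a carbon-carbon bond breaks, a carbon-oxygen bond breaks and a carbon-carbon single bond becomes a double bond; the steps of its class, steps that start from one molecule, taken from two public data sets and computed anew, all share this pattern of bonds between the same elements. For the class it counts which bonds change and which of them share an atom, nothing else in the molecule; no member has more than 10 non-hydrogen atoms. The bonds that change all lie among four atoms: C1, C2, C3 and O8. C1-C3 breaks, and the formyl group parts from C1. C2-O8 breaks, and the ester carbonyl parts from O8. C3-O8 forms, joining the formyl carbon to the oxygen that carries the second amino group. C1-C2 rises to a double bond. At the saddle point C1, C2, O8 and C3 form a ring of four atoms. One molecule becomes two. One product, `N[CH:1]=[C:2]=O`, is a ketene with an amino group and a hydrogen on C1. The other product, `N[O:8][CH:3]=O`, is a formate in which C3 bears a hydrogen, a carbonyl oxygen and O8. Both barriers are electronic energies in the gas phase, counted from the minimum at the reactant end of the path, on geometries from B3LYP-D3(BJ)/def2-SVP. +0.3 kcal/mol: by so much this step's barrier moves from M06-2X/def2-TZVP, 63.6 kcal/mol, to ωB97M-V/def2-TZVP, 63.9 kcal/mol. The class's own record, 343 steps computed alike: a median move of -2.2 kcal/mol, eight of ten from -3.1 kcal/mol to -0.5 kcal/mol: this step lies over the upper end of that span. In eight of ten or more of these steps the class's median, added to the barrier at M06-2X/def2-TZVP, gave the barrier at ωB97M-V/def2-TZVP to within 1.7 kcal/mol: on a next step of the class computed alike allow for that much. With nothing added this step's barriers at M06-2X/def2-TZVP and at ωB97M-V/def2-TZVP lie 0.3 kcal/mol apart; once the median is added the distance is 2.5 kcal/mol (the sum: 61.4 kcal/mol): outside the allowance; on this step the median added makes the miss larger, not smaller. The 343 steps counted include this step.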